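Notes on this step, straight from the drawing: `COC(=O)[CH:5]=[N+:7]=[N-:8].COC(=O)C[C:9](C)=[CH2:1]>>COC(=O)C[C@:9]1(C)[N:8]=[N:7][C@H:5](C(=O)OC)[CH2:1]1`. C5 carries a methyl ester group and one hydrogen, and it is bonded to N7, which is bonded to the end nitrogen N8. C9 carries a methyl group and a methylene that leads to a second methyl ester group. C1 is a bare methylene end.

The step drawn here, read from left to right, is a 1,3-dipolar cycloaddition of a diazo compound to an alkene.

Two bonds form, C5-C1 and N8-C9. C1-C9 drops to a single bond. C5-N7 drops to a single bond. The product is a ring of five atoms: C1, C5, N7, N8 and C9.

The forecaster reasoned that the ester on C5 would activate the dipole moderately. It reasoned that the alkyl groups should help the alkene as a partner, and that the two substituents on C9 should get in the way. For the overall step, the forecaster reasoned that trading two pi bonds for two sigma bonds would be strongly exothermic. It expected some of that gain to be paid back by the quaternary carbon at C9 and the five-membered azo ring. The delocalization of the diazo compound would also be lost.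

One convention for everything below: energies are given in electronic energy at ωB97M-V/def2-TZVP//B3LYP-D3(BJ)/def2-SVP in the gas phase and a barrier is counted from the separated molecules, unless something else is named. The calculation arrives at an 18.2 kcal/mol barrier above the separated molecules, in electronic energy at ωB97M-V/def2-TZVP//B3LYP-D3(BJ)/def2-SVP in the gas phase. As for this barrier, the blind forecast of 13.0 kcal/mol for the barrier in electronic energy above the separated molecules at ωB97M-V/def2-TZVP//B3LYP-D3(BJ)/def2-SVP in the gas phase came out 5.2 kcal/mol too low.

Now the kinds of energy. Zero-point energy is the vibrational energy that a molecule keeps even at absolute zero. Counting that term gives a 19.8 kcal/mol barrier above the separated molecules, in electronic energy with zero-point energy at ωB97M-V/def2-TZVP//B3LYP-D3(BJ)/def2-SVP in the gas phase. Enthalpy comes next, with a 19.0 kcal/mol barrier above the separated molecules, in enthalpy at ωB97M-V/def2-TZVP//B3LYP-D3(BJ)/def2-SVP in the gas phase. Free energy brings a 34.8 kcal/mol barrier above the separated molecules, in free energy (harmonic, 1 atm) at ωB97M-V/def2-TZVP//B3LYP-D3(BJ)/def2-SVP in the gas phase. The low-mode treatment gives a 34.8 kcal/mol barrier above the separated molecules, in free energy (low modes after Grimme, 1 atm) at ωB97M-V/def2-TZVP//B3LYP-D3(BJ)/def2-SVP in the gas phase. Changing the standard state gives a 32.9 kcal/mol barrier above the separated molecules, in free energy (harmonic, 1 M) at ωB97M-V/def2-TZVP//B3LYP-D3(BJ)/def2-SVP in the gas phase. Both changes at once give a 32.9 kcal/mol barrier above the separated molecules, in free energy (low modes after Grimme, 1 M) at ωB97M-V/def2-TZVP//B3LYP-D3(BJ)/def2-SVP in the gas phase.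

Back in electronic energy, level after level on the same structures (the saddle point and the minima on both sides, from B3LYP-D3(BJ)/def2-SVP), the barrier in electronic energy above the separated molecules in the gas phase reads 11.6 kcal/mol at B3LYP-D3(BJ)/def2-SVP, 20.4 kcal/mol at M06-2X/def2-TZVP, 16.0 kcal/mol at ωB97X-D/def2-SVP and 18.2 kcal/mol at ωB97M-V/def2-TZVP. Taking the levels one at a time, set against B3LYP-D3(BJ)/def2-SVP, M06-2X/def2-TZVP//B3LYP-D3(BJ)/def2-SVP raises the barrier, counted from the separated molecules, by 8.8 kcal/mol; both barriers are in electronic energy in the gas phase. Next, set against B3LYP-D3(BJ)/def2-SVP, ωB97X-D/def2-SVP//B3LYP-D3(BJ)/def2-SVP raises the barrier, counted from the separated molecules, by 4.4 kcal/mol; both barriers are in electronic energy in the gas phase.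

Continuum solvent comes last. Going from the gas phase to a conductor-like polarizable continuum model of acetonitrile at B3LYP-D3(BJ)/def2-SVP, in electronic energy, raises the barrier, counted from the separated molecules, by 2.6 kcal/mol, and going from the gas phase to the SMD (solvation model based on density) continuum model of acetonitrile at B3LYP-D3(BJ)/def2-SVP, in electronic energy, raises the barrier, counted from the separated molecules, by 1.6 kcal/mol. Going from the gas phase to a conductor-like polarizable continuum model of toluene at B3LYP-D3(BJ)/def2-SVP, in electronic energy, raises the barrier, counted from the separated molecules, by 1.5 kcal/mol, and going from the gas phase to the SMD (solvation model based on density) continuum model of toluene at B3LYP-D3(BJ)/def2-SVP, in electronic energy, raises the barrier, counted from the separated molecules, by 1.2 kcal/mol.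

On to where the step leads. The path ends at a -28.8 kcal/mol reaction energy between the minima at the two ends of the path, in electronic energy at ωB97M-V/def2-TZVP//B3LYP-D3(BJ)/def2-SVP in the gas phase. The geometry's own level has a -21.4 kcal/mol reaction energy between the minima at the two ends of the path, in electronic energy at B3LYP-D3(BJ)/def2-SVP in the gas phase. The relaxed species show a -34.5 kcal/mol reaction energy between the separate, relaxed molecules of the two sides, in electronic energy at ωB97M-V/def2-TZVP//B3LYP-D3(BJ)/def2-SVP in the gas phase. The blind forecast of -31.0 kcal/mol for the reaction energy in electronic energy between the separate, relaxed molecules of the two sides at ωB97M-V/def2-TZVP//B3LYP-D3(BJ)/def2-SVP in the gas phase came out 3.5 kcal/mol too high.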